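`C[N-:2][N+:7]#[C:8]c1ccc(Cl)cc1.N#CC[N:3]=[CH2:1]`

How can one saddle point have several barriers, and which of them is the barrier of this step?

Begin with the ring of five reacting atoms in which the bonds change, N2, N7, C8, N3 and C1, as drawn here: `C[N-:2][N+:7]#[C:8]c1ccc(Cl)cc1.N#CC[N:3]=[CH2:1]>>C[N:2]1[N:7]=[C:8](c2ccc(Cl)cc2)[N:3](CC#N)[CH2:1]1`. N2, N7 and C8 belong to one partner; N3 and C1 belong to the other. The methyl group stays on N2, the chlorophenyl group stays on C8 and the cyanomethyl group stays on N3. Two new bonds close the ring: C8-N3 forms and N2-C1 forms. N3-C1 drops to a single bond, and C8-N7, drawn triple on the left, is drawn double on the right. The step drawn here, read from left to right, is a 1,3-dipolar cycloaddition of a nitrile imine to an imine.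

Now put the open questions. How high is the saddle point? What happens to that height from one kind of energy to the next? And from which point on the path does the count begin?

We need a convention for a reference value: unless something else is named, an energy here is an electronic energy at ωB97M-V/def2-TZVP on geometries from B3LYP-D3(BJ)/def2-SVP in the gas phase and a barrier is counted from the separated molecules. For the bare electronic energy, the calculation finds a 4.0 kcal/mol barrier at ωB97M-V/def2-TZVP//B3LYP-D3(BJ)/def2-SVP in the gas phase, in electronic energy, above the separated molecules.

Now walk through the kinds of energy, one at a time. The next entry is a 5.0 kcal/mol barrier at ωB97M-V/def2-TZVP//B3LYP-D3(BJ)/def2-SVP in the gas phase, in electronic energy with zero-point energy, above the separated molecules.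

The enthalpy of activation is the enthalpy difference between the transition state and the starting point of the count, which is the heat needed to reach the saddle at constant pressure. For this step, the computed value is a 4.6 kcal/mol barrier at ωB97M-V/def2-TZVP//B3LYP-D3(BJ)/def2-SVP in the gas phase, in enthalpy, above the separated molecules.

The following entry is a 17.0 kcal/mol barrier at ωB97M-V/def2-TZVP//B3LYP-D3(BJ)/def2-SVP in the gas phase, in free energy (harmonic, 1 atm), above the separated molecules. A different treatment of the low modes gives an 18.4 kcal/mol barrier at ωB97M-V/def2-TZVP//B3LYP-D3(BJ)/def2-SVP in the gas phase, in free energy (low modes after Grimme, 1 atm), above the separated molecules. A different standard state gives a 15.1 kcal/mol barrier at ωB97M-V/def2-TZVP//B3LYP-D3(BJ)/def2-SVP in the gas phase, in free energy (harmonic, 1 M), above the separated molecules. With both changes in place, we have a 16.5 kcal/mol barrier at ωB97M-V/def2-TZVP//B3LYP-D3(BJ)/def2-SVP in the gas phase, in free energy (low modes after Grimme, 1 M), above the separated molecules.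

Up to here, every count has started from the separated molecules. The two partners can also form a complex, and that minimum at the reactant end of the path is a starting point of its own. From it, the calculation has an 11.4 kcal/mol barrier at ωB97M-V/def2-TZVP//B3LYP-D3(BJ)/def2-SVP in the gas phase, in electronic energy, above the complex of the two partners. The free-energy counterpart is an 11.6 kcal/mol barrier at ωB97M-V/def2-TZVP//B3LYP-D3(BJ)/def2-SVP in the gas phase, in free energy (harmonic, 1 atm), above the complex of the two partners.

How far apart do the two zeros lie? Counted from the complex of the two partners the barrier in electronic energy at B3LYP-D3(BJ)/def2-SVP in the gas phase is 10.4 kcal/mol higher than counted from the separated molecules. The depth of the complex is no sharp number here: in a double-zeta basis close partners borrow each other's basis functions, and that lowers both the complex and the transition state by a few kcal/mol against the separated molecules.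

That leaves the far end of the path, the closed ring `CN1CN(CC#N)C(c2ccc(Cl)cc2)=N1`. Where does the step lead in energy?

The calculation reports a -57.8 kcal/mol reaction energy at ωB97M-V/def2-TZVP//B3LYP-D3(BJ)/def2-SVP in the gas phase, in electronic energy, between the minima at the two ends of the path.

It also reports a -51.4 kcal/mol reaction energy at B3LYP-D3(BJ)/def2-SVP in the gas phase, in electronic energy, between the minima at the two ends of the path.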